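The bonds to make and break, named by atom label, are read from this drawing: `C/[N+:3]([CH2-:2])=[CH:4]\C.CO[CH:8]=[CH2:1]>>CO[C@H:8]1[C@@H:4](C)[N:3](C)[CH2:2][CH2:1]1`. As drawn, from left to right, this step is a 1,3-dipolar cycloaddition of an azomethine ylide to an alkene. Two bonds have to be made: C4-C8 joins the two partners at one end, and C2-C1 joins them at the other. No bond is lost outright. C4-N3 drops to a single bond, and C8-C1 drops to a single bond. On the left, the ylide has N3 carrying a formal positive charge and a methyl group, C2 as a methylene with the formal negative charge, and C4 as a carbon with one hydrogen and a methyl group. Its partner is methyl vinyl ether, with the methoxy group on C8 and with C1 as the methylene end. On the right stands one neutral molecule, a pyrrolidine, whose five-membered ring is made of N3, C2, C1, C8 and C4. C4 and C8 are stereocentres in the drawn product, each with its configuration specified. Reaction energies are differences between the separate, relaxed molecules of the two sides; the energies are electronic, in the gas phase; both levels are run on one set of geometries, from B3LYP-D3(BJ)/def2-SVP. This step's reaction energy reads -69.6 kcal/mol at M06-2X/def2-TZVP and -73.7 kcal/mol at ωB97M-V/def2-TZVP; the shift is -4.1 kcal/mol. Within the class, over 449 counted steps, the same change of level shifts the reaction energy by -4.5 kcal/mol in the median, by -5.3 kcal/mol to -3.6 kcal/mol in eight of ten; this step is among those counted and lies inside that span. As to a further step of the class, take 4.5 kcal/mol off its reaction energy at M06-2X/def2-TZVP to estimate the one at ωB97M-V/def2-TZVP, allowing 0.9 kcal/mol (how far the span above reaches from its median); such a margin covers the move from one level to the other and says nothing of the error left at the second. For this step the rule yields -69.6 kcal/mol less 4.5 kcal/mol, that is -74.1 kcal/mol, where ωB97M-V/def2-TZVP gives -73.7 kcal/mol, 0.4 kcal/mol away, inside the margin.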